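`C[c:8]1[c:6](N)[nH][o:9][c:7]1=[O:4]`

A: Four atoms make up the ring in which the bonds change: C6, C8, C7 and O9. In the amino member the step is `C[c:8]1[c:6](N)[nH][o:9][c:7]1=[O:4]>>C[C:8]([C@@:6]1(N)N[O:9]1)=[C:7]=[O:4]`. The five-membered ring of `Cc1c(N)[nH]oc1=O` opens to `CC(=C=O)[C@@]1(N)NO1`.

B: Read the bonds off for me.

A: C7-O9 breaks. C6-O9 forms, and O9 then sits in a three-membered ring with C6 and the nitrogen. C7 ends as the middle carbon of a ketene unit, still carrying O4.

B: And the partner reaction?

A: The methyl member, `C[c:6]1[nH][o:9][c:7](=[O:4])[c:8]1C` going to `C[C:8](=[C:7]=[O:4])[C@:6]1(C)N[O:9]1`. The one change is the group on C6, amino in one case and methyl in the other. C6 is an atom that receives a new bond, and the varied group is attached to it directly.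

B: Then the questions are plain. What does the swap do to the barrier? How long are the two carbon-oxygen contacts at each transition state? What charge sits on C6 and on O9 there? Where does each step end?

A: The convention comes before any energy: unless something else is named, an energy here is an electronic energy at ωB97M-V/def2-TZVP on geometries from B3LYP-D3(BJ)/def2-SVP in the gas phase, and a barrier is counted from the minimum at the reactant end of the path. The calculation gives the effect on the climb as follows: from the methyl member to the amino member the barrier in electronic energy above the minimum at the reactant end of the path at ωB97M-V/def2-TZVP//B3LYP-D3(BJ)/def2-SVP in the gas phase goes down by 11.8 kcal/mol, from 78.8 kcal/mol to 67.0 kcal/mol.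

B: The group stands on C6. The bond to ask about next is C6-O9.

A: Another convention is needed here: bond orders are Wiberg bond orders in the IAO basis and charges are IAO charges, at B3LYP-D3(BJ)/def2-SVP. By the calculation, the two members are about the same in the C6-O9 distance and the charge on C7, all at the transition state.

B: Now the other contact of O9, the one to C7.

A: According to the calculation, C7-O9 at the transition state of the amino member, 2.09 Å, is longer than that bond at the transition state of the methyl member, 1.99 Å.

B: Within each member, which of the two bonds has come further?

A: The calculation finds that at the transition state of the amino member, C6-O9 is less advanced than C7-O9. For the other, C7-O9 is further along than C6-O9 at the transition state of the methyl member.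

B: Where along the path do the saddle points lie?

A: The calculation finds that the transition state is central in both members.

B: And the end of the step?

A: In the calculation, the reaction energy in electronic energy between the minima at the two ends of the path at ωB97M-V/def2-TZVP//B3LYP-D3(BJ)/def2-SVP in the gas phase for the methyl member, 48.0 kcal/mol, and that for the amino member, 48.1 kcal/mol, are about the same.

B: That leaves the charges. Take C6, the atom that carries the varied group.

A: The calculation finds that the charge on C6 at the transition state of the amino member, 0.39 e, is more positive than that at the transition state of the methyl member, 0.33 e.

B: And O9, the atom that moves from C7 to C6?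

A: There the calculation gives a difference as well: the charge on O9 at the transition state of the methyl member, -0.42 e, is more positive than that at the transition state of the amino member, -0.47 e.

B: Does the charge on O9 at the transition state go along with the barrier in this pair?

A: In this pair the lower barrier in electronic energy above the minimum at the reactant end of the path at ωB97M-V/def2-TZVP//B3LYP-D3(BJ)/def2-SVP in the gas phase goes with the more negative charge on O9 at the transition state.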